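On seeing `C=[N:6][C:1](N)(O)[CH2:3][OH:5]` drawn beside `C=[N:6][CH2:3][C:1](N)(O)[OH:5]`, the forecaster thought of a swap of two groups between neighbouring carbons. The structures show the trade plainly. The imine nitrogen N6 sits on C1, a carbon that also carries an amino group and a hydroxyl group. The hydroxyl oxygen O5 sits on C3, a plain methylene carbon. In the product the two have changed places. C1-N6 breaks and C3-O5 breaks, while C3-N6 forms and C1-O5 forms, and the reacting atoms make up a ring of four atoms at the transition state.

The forecaster reasoned that such a double migration should be costly, because two single bonds would have to stretch at once while both groups travel across the carbon-carbon bond. It reasoned that a ring of four atoms would allow only poor overlap. Some relief was expected from the substituents. The forecaster argued that C1 would take on cation-like character as its nitrogen departs, and that the lone pairs of the amino and hydroxyl groups should steady it. From this the forecaster inferred that the bond from C1 to the nitrogen could be stretched cheaply and should be the longer of the two breaking bonds at the saddle point. The forecaster thought that the methylene carbon would get less help in letting go of its oxygen, though the incoming nitrogen lone pair might make up for part of that. Lone pairs on both migrating atoms were expected to ease the bridging. The forecaster judged that the two sides should lie close in stability, so that the transition state would sit in the middle of the path. Even with all these aids it guessed a very costly climb.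

Now to the optimised saddle point, beginning with the two bonds that are given up. The oxygen starts with C3-O5 measuring 1.39 Å at the reactant end of the path, and the calculation finds C3-O5 measuring 1.82 Å at the transition state. The forecast of 1.95 Å for C3-O5 was 0.13 Å too long, which counts as a hit. The nitrogen starts with C1-N6 measuring 1.46 Å at the reactant end of the path, and at the top of the path the geometry has C1-N6 measuring 2.41 Å at the transition state. On that distance, the forecast of 2.05 Å for C1-N6 was 0.36 Å too short. The two new contacts appear as C3-N6 measuring 2.09 Å and C1-O5 measuring 2.11 Å.

Lengths alone do not tell how much bonding is left, and for that a convention is needed: charges are IAO charges and bond orders are Wiberg bond orders in the IAO basis. By that count, the bond order of C3-O5 at the transition state, 0.48, is larger than that of C1-N6, 0.08. Seen as progress, C1-N6 has covered 92% of the way to its product bond order at the transition state, whereas C3-O5 has covered 54% of the way to its product bond order. For the bonds being made, C3-N6 has covered 35% of the way to its product bond order, and C1-O5 has covered 20% of the way to its product bond order. The four bonds come with a synchronicity of 0.70 at the transition state. On average the four forming and breaking bonds stand at 50% of their change in bond order at the transition state. As for where the saddle point lies on the path, the blind forecast that the transition state would be central holds: the saddle point is central.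

The motion over the top has a single imaginary frequency of 726i cm-1. Within it, C3-N6 makes up 46% of the stretching of the four forming and breaking bonds in the imaginary mode, and C3-O5 makes up 45% of the stretching of the four forming and breaking bonds in the imaginary mode.

What remains is the cost. A word on bookkeeping: what follows is electronic energy at B3LYP-D3(BJ)/def2-SVP in the gas phase wherever nothing else is named, with each barrier counted from the minimum at the reactant end of the path. The exchange of the two groups comes with a reaction energy of -8.7 kcal/mol in electronic energy between the minima at the two ends of the path at B3LYP-D3(BJ)/def2-SVP in the gas phase. At this level the product lies further below the reactant than the forecaster's guess of close stability suggested. Getting there requires an 83.9 kcal/mol barrier in electronic energy above the minimum at the reactant end of the path at B3LYP-D3(BJ)/def2-SVP in the gas phase. The blind forecast of 52.0 kcal/mol for the barrier in electronic energy above the minimum at the reactant end of the path at B3LYP-D3(BJ)/def2-SVP in the gas phase was 31.9 kcal/mol too low.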